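Let us look at the board and read what is drawn: `[OH:6][C@](C(F)(F)F)(C)c1ccc(cc1)S(N1[C@@H](C)CCCC1)(=O)=O.n1(cc[n+:5](c1)[C:1](C)=O)C.O=C(C)[O-:2]>>C1CCN(S(=O)(=O)c2ccc([C@@]([O:6][C:1](=O)C)(C(F)(F)F)C)cc2)[C@@H](C)C1.[OH:2]C(=O)C.n1(C)c[n:5]cc1`. On the left stand three partners. The substrate carries a tertiary alcohol, with O6 bonded to H6. The carbon bearing O6 also holds a methyl group, a trifluoromethyl group and a benzene ring. Opposite that carbon on the ring sits a sulfonyl group, and its sulfur is joined to the nitrogen of a saturated ring with a methyl group. In the acetyl methylimidazolium, the acetyl carbon C1 is bonded to N5 of a positively charged ring. The acetate brings O2 and the negative charge. On the right, O6 carries the acetyl group, O2 carries the former H6, and the methylimidazole is neutral. So O6-C1 forms and H6-O2 forms, while C1-N5 breaks and O6-H6 breaks.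

The change drawn is an acyl transfer from an acyl imidazolium ion to an alcohol, with a carboxylate taking the proton.

The forecaster saw the structures, the bonds that change, the method and the questions, but no number. The forecaster reasoned that the acetyl methylimidazolium should be a very strong acylating agent because its leaving group is a neutral ring. That strength was expected to keep the barrier down. The forecaster judged that the trifluoromethyl group and the sulfonyl-substituted ring would weaken the nucleophilicity of O6. In the gas phase the forecaster pictured a tightly bound ion pair at the start, and it reasoned that reaching the transition state would cost some of that electrostatic stabilisation. It expected negative charge to move from the acetate onto a poor nucleophile. The forecaster inferred its barrier from these competing arguments.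

For the lengths, the forecaster reasoned that so weak a nucleophile would need substantial deprotonation to bond to C1. It expected H6 to have moved toward O2 in the transition state, with O6-H6 stretched. The forecaster reasoned that so reactive an electrophile should give a transition state fairly early in carbon-oxygen bond formation. It expected O6-C1 to be clearly longer than a finished single bond.

Now we turn to the calculation. Structures and energies were computed with a neural network potential named OrbMol v2. The potential aims to copy ωB97M-V/def2-TZVPD. Electronic energies were corrected by a small network trained on like steps at the potential's target DFT level. Values are gas-phase electronic energy, measured from the starting minimum; in that minimum the molecules lie together as one complex.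

How high is the step, then? For this transfer we have a barrier that comes to 9.4 kcal/mol. The blind guess of 14.0 kcal/mol for the barrier proved 4.6 kcal/mol too high. For the whole step the calculation shows an energy of reaction of -19.2 kcal/mol between the two end minima, the products staying together as one complex. The start is one located arrangement of the partners, in one conformer, which need not be the lowest.

We go on to the bonds, one at a time. Here the bond orders are of Wiberg's kind, computed with GFN2-xTB.

Take the carbon-oxygen bond that forms. The optimised transition state has O6-C1 at 1.83 Å. The guess of 1.80 Å for O6-C1 turned out 0.03 Å too short. In the product we find an O6-C1 distance of 1.36 Å at the path's product end. Back at the transition state we have an O6-C1 bond order of 0.45 at the saddle.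

Let us look at the bond to the ring nitrogen. The reactants show C1-N5 at 1.45 Å in the path's first minimum. The saddle point shows C1-N5 measuring 1.54 Å in the transition state, and beside it stands a C1-N5 bond order of 0.78.

On the acetate side, the computed transition state has H6-O2 of length 1.02 Å at the saddle, with an H6-O2 bond order of 0.73. The product shows H6-O2 of length 1.01 Å at the end of the path.

That leaves the bond between the alcohol oxygen and its hydrogen. The reactants have O6-H6 measuring 1.04 Å at the start of the path. At the transition state we have an O6-H6 bond order of 0.11 in the transition state, with an O6-H6 distance of 1.56 Å at the saddle point. The forecast of 1.20 Å for O6-H6 turned out 0.36 Å too short. Zero-point energy is left out of the electronic energies, and a hydrogen moves in this step. A hydrogen bond that is not drawn joins the former H6 to N5 at the end. At the end of this path the imidazole has left the carbon; a shallow tetrahedral adduct on the way is not ruled out at the reference level.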